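On the five-membered ring of `O=C1CC[N+:7](=[CH2:6])[N-:2]1`, two nitrogens stand side by side. N2 carries the formal negative charge and is bonded to the carbonyl carbon. N7 carries the formal positive charge, and outside the ring it is double-bonded to the methylene carbon C6. The two ends that can react, C6 and N2, are therefore joined through N7. The partner `CC[C:8]#[CH:9]` is a terminal alkyne: C8 bears an ethyl group, C9 bears one hydrogen, and a triple bond links the two.

Which atoms can join? Each alkyne carbon can meet either end of the ring compound, and that makes a fork. One way joins C6 to C8 and N2 to C9, and this is the substituted carbon at carbon path: `O=C1CC[N+:7](=[CH2:6])[N-:2]1.CC[C:8]#[CH:9]>>CC[C:8]1=[CH:9][N:2]2C(=O)CC[N:7]2[CH2:6]1`. The other way joins C6 to C9 and N2 to C8, and this is the substituted carbon at nitrogen path: `O=C1CC[N+:7](=[CH2:6])[N-:2]1.CC[C:8]#[CH:9]>>CC[C:8]1=[CH:9][CH2:6][N:7]2CCC(=O)[N:2]21`. Each way forms two bonds. In both, C6-N7 drops to a single bond, and the drawn product has a double bond between the alkyne carbons. Each product is drawn with two fused five-membered rings.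

What might tell the two ways apart? From the structures one would expect C6 to be the electrophilic end of the dipole and N2 its nucleophilic end. The forecaster reasoned that the carbonyl group would damp N2 without changing which end is which. The forecaster thought that the ethyl group would push electron density toward C9. It expected the occupied orbital of the alkyne to have its larger lobe on C9. It thought that the main interaction would pair this orbital with the empty orbital of the dipole. That pairing should join C9 to C6 and leave C8 to bond with N2. Positive character developing on C8 should be held by the ethyl group. The forecaster expected that the substituted carbon at nitrogen path would have the lower barrier. The forecaster judged that a clear margin would separate the two barriers.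

Unless something else is named, an energy here is an electronic energy at ωB97M-V/def2-TZVP on geometries from B3LYP-D3(BJ)/def2-SVP in the gas phase and a barrier is counted from the separated molecules. The blind forecast that the substituted carbon at nitrogen path would have the lower barrier holds: the barrier in electronic energy above the separated molecules at ωB97M-V/def2-TZVP//B3LYP-D3(BJ)/def2-SVP in the gas phase on the substituted carbon at carbon path, 11.5 kcal/mol, is higher than that on the substituted carbon at nitrogen path, 8.9 kcal/mol.

How do the two barriers stand against each other? The substituted carbon at nitrogen path is favoured over the substituted carbon at carbon path, of the paths computed, and the barrier in electronic energy above the separated molecules at ωB97M-V/def2-TZVP//B3LYP-D3(BJ)/def2-SVP in the gas phase of the substituted carbon at carbon path lies 2.6 kcal/mol above that of the substituted carbon at nitrogen path. As for the size of that gap, the blind forecast of 2.5 kcal/mol for the gap by which the substituted carbon at nitrogen path would lie below the other, both barriers taken in electronic energy above the separated molecules at ωB97M-V/def2-TZVP//B3LYP-D3(BJ)/def2-SVP in the gas phase, came out 0.1 kcal/mol too small, which counts as a hit.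

What separates the two drawn products from the starting molecules? The reaction energy in electronic energy between the separate, relaxed molecules of the two sides at ωB97M-V/def2-TZVP//B3LYP-D3(BJ)/def2-SVP in the gas phase on the substituted carbon at nitrogen path, -60.3 kcal/mol, is lower than that on the substituted carbon at carbon path, -58.0 kcal/mol.

What do the two transition states have in common? By bond order is meant the Wiberg bond order in the IAO basis, by charge the IAO charge, at B3LYP-D3(BJ)/def2-SVP. The transition state is early in both paths. The two paths are about the same in the mean share of their change in bond order that the two forming bonds have made and the charge on C6, all at the transition state.

Where do they part? The next question is the balance between the two forming bonds. The synchronicity at the transition state of the substituted carbon at nitrogen path, 0.72, is smaller than that at the transition state of the substituted carbon at carbon path, 0.86. For the pair of forming bonds on the path with the ethyl-bearing carbon at nitrogen, at the transition state of the substituted carbon at nitrogen path, C6-C9 is further along than N2-C8.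

How is the charge spread over the reacting atoms? The ring nitrogen comes up for comparison here. The charge on N2 at the transition state of the substituted carbon at nitrogen path, -0.32 e, is more negative than that at the transition state of the substituted carbon at carbon path, -0.29 e. The alkyne carbons show a charge of -0.28 e on C9 at the transition state of the substituted carbon at nitrogen path and a charge of 0.03 e on C8. The same two carbons show a charge of -0.08 e on C8 at the transition state of the substituted carbon at carbon path and a charge of -0.19 e on C9.

Last of all, the barrier in electronic energy above the separated molecules at B3LYP-D3(BJ)/def2-SVP in the gas phase on the substituted carbon at nitrogen path, 4.1 kcal/mol, is lower than that on the substituted carbon at carbon path, 7.3 kcal/mol.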